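`C/[C:4]([C@@H]1O[CH2:9]1)=[N:5]\O`

I start with the ring in which the bonds change. At the saddle point the reacting atoms form a ring of five: H9, C9, the epoxide carbon that bears the side chain, C4 and N5. I want to see where that ring comes from, so I read the reactant, `C/[C:4]([C@@H]1O[CH2:9]1)=[N:5]\O`. C9 is the methylene carbon of the epoxide. It carries H9. Its ring neighbour is joined to C4, and C4 is doubly bonded to N5, which carries a hydroxyl group. C4 also holds a methyl group.

Now the product, `C[C-:4]([C@@H]1[O+]=[CH:9]1)[NH:5]O`. H9 sits on nitrogen. So N5-H9 forms. C9-H9 breaks. C4-N5 drops to a single bond. As drawn, C4 ends with a negative formal charge, and the ring oxygen ends with a positive one and a double bond to C9. The three-membered ring stays closed. One hydrogen moves, and two formal charges appear in a molecule that had none.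

That settles what happens. How high is the climb? I fix my convention before I take any energy: barriers are counted from the minimum at the reactant end of the path; unless something else is named they are given in electronic energy, in the gas phase, at B3LYP-D3(BJ)/def2-SVP. The geometries come from that same level, saddle point and both minima alike. For the climb the calculation gives a barrier of 108.1 kcal/mol in electronic energy above the minimum at the reactant end of the path at B3LYP-D3(BJ)/def2-SVP in the gas phase. For the far end of the path it gives a reaction energy of 71.2 kcal/mol in electronic energy between the minima at the two ends of the path at B3LYP-D3(BJ)/def2-SVP in the gas phase.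

How much does the number move when the level changes? I keep the structures and take the other functionals one after another. As the calculation has it, going from B3LYP-D3(BJ)/def2-SVP to M06-2X/def2-TZVP//B3LYP-D3(BJ)/def2-SVP, in electronic energy in the gas phase, raises the barrier, counted from the minimum at the reactant end of the path, by 4.7 kcal/mol. That leaves a barrier of 112.8 kcal/mol in electronic energy above the minimum at the reactant end of the path at M06-2X/def2-TZVP//B3LYP-D3(BJ)/def2-SVP in the gas phase. The product end then comes with a reaction energy of 75.7 kcal/mol in electronic energy between the minima at the two ends of the path at M06-2X/def2-TZVP//B3LYP-D3(BJ)/def2-SVP in the gas phase.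

Next functional, same structures. Here going from B3LYP-D3(BJ)/def2-SVP to ωB97M-V/def2-TZVP//B3LYP-D3(BJ)/def2-SVP, in electronic energy in the gas phase, raises the barrier, counted from the minimum at the reactant end of the path, by 4.0 kcal/mol. The calculation gives a barrier of 112.1 kcal/mol in electronic energy above the minimum at the reactant end of the path at ωB97M-V/def2-TZVP//B3LYP-D3(BJ)/def2-SVP in the gas phase. For the two ends of the path it gives a reaction energy of 76.8 kcal/mol in electronic energy between the minima at the two ends of the path at ωB97M-V/def2-TZVP//B3LYP-D3(BJ)/def2-SVP in the gas phase.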